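At the reactant end of the path lies a six-membered ring, `CO[C:7]1=[C:8](C)[CH2:1][C:2](=O)[O:5][CH2:3]1`, with every bond as drawn. Five carbon atoms and one oxygen atom make up this ring. Walk round it from the ring oxygen O5. O5 is bonded to the carbonyl carbon C2, which carries the other oxygen outside the ring, and O5 is also bonded to the methylene carbon C3. From C2 the ring runs on to another methylene carbon, C1, and from there to C8, which bears a methyl group. C8 is doubly bonded to C7, which bears the methoxy group. C7 is bonded to C3, and that completes the ring.

With the reacting atoms labelled, the step as drawn is `CO[C:7]1=[C:8](C)[CH2:1][C:2](=O)[O:5][CH2:3]1>>CO[C:7]([C:8](C)=[CH2:1])=[CH2:3].O=[C:2]=[O:5]`. The step drawn here, read from left to right, is a retro-hetero-Diels-Alder loss of carbon dioxide from a 3,6-dihydro-2-pyranone to a diene.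

Setting the two sides against each other gives the list of changes. Two bonds break: C1-C2 and C3-O5. The ring is gone, and two molecules stand on the right, `[CH2:1]=[C:8](C)[C:7](=[CH2:3])OC` and `O=[C:2]=[O:5]`. C2 leaves with both its oxygen atoms as carbon dioxide, and O5-C2 rises to a double bond. C1-C8 rises to a double bond, C7-C3 rises to a double bond, and C8-C7 drops to a single bond. These are all six bonds of the ring. The diene has the chain C1, C8, C7, C3, with methylene ends at C1 and C3, and the methyl and methoxy groups remain on C8 and C7.

Two conventions apply to everything below. Barriers are counted from the minimum at the reactant end of the path; unless something else is named they are given in electronic energy, in the gas phase, at B3LYP-D3(BJ)/def2-SVP. In addition, by bond order is meant the Wiberg bond order in the IAO basis, by charge the IAO charge.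

Three questions are open. Where along the path does the transition state lie? How high is the barrier? And do the two breaking bonds change together or one after the other?

The molecule is best followed through the two bonds that break, so look at C1-C2 and C3-O5 on the climb. At 27% of the stretch of the path in which the bonds change the electronic energy at B3LYP-D3(BJ)/def2-SVP in the gas phase is 31.5 kcal/mol above the minimum at the reactant end of the path, with C1-C2 at 1.57 Å (bond order 0.88), C3-O5 at 1.92 Å (0.61).

Where, then, is the transition state? The place to look for is the summit of the energy profile. The transition state lies at 48% of the stretch of the path in which the bonds change. Judged by how far the bond changes have come, the transition state is central.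

How high is that summit? The climb to it comes out as a 37.9 kcal/mol barrier in electronic energy above the minimum at the reactant end of the path at B3LYP-D3(BJ)/def2-SVP in the gas phase. Beside it stands a 43.6 kcal/mol barrier in electronic energy above the minimum at the reactant end of the path at ωB97M-V/def2-TZVP//B3LYP-D3(BJ)/def2-SVP in the gas phase.

Now read the same two bonds once more, this time on the product side of the transition state. At 49% of the stretch of the path in which the bonds change the electronic energy at B3LYP-D3(BJ)/def2-SVP in the gas phase is 37.9 kcal/mol above the minimum at the reactant end of the path, with C1-C2 at 1.72 Å (bond order 0.67), C3-O5 at 2.18 Å (0.28). The point at 49% of that stretch is not the path's end: its energy stands 42.9 kcal/mol above the minimum at the product end of the path. The calculation gives a -5.0 kcal/mol reaction energy in electronic energy between the minima at the two ends of the path at B3LYP-D3(BJ)/def2-SVP in the gas phase.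

Do C1-C2 and C3-O5 change together or one after the other? The path has a single stage. Within that stage, along the path C3-O5 changes before C1-C2. C3-O5 is half changed at 37% of the stretch of the path in which the bonds change, and C1-C2 is half changed at 61% of that stretch.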